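Start with what sits on the reacting atoms in `C[C:3]#[N+:7][CH2-:2].C/[CH:1]=[CH:5]/C1OCCO1>>C[C:3]1=[N:7][CH2:2][C@H:1](C)[C@H:5]1C1OCCO1`. As drawn, from left to right, this step is a 1,3-dipolar cycloaddition of a nitrile ylide to an alkene. In the nitrile ylide, C3 carries a methyl group and is joined by a triple bond to N7, which bears the formal positive charge. N7 also holds C2, a methylene end with the formal negative charge. The alkene has one hydrogen on each of its carbons, C1 and C5, and is drawn trans. C1 carries a methyl group. C5 carries a dioxolane ring, attached through the ring carbon that stands between the two oxygens. Two bonds form: C3-C5 forms, linking the methyl-bearing end of the ylide to the alkene carbon with the dioxolane, and C2-C1 forms, linking the methylene end to the alkene carbon with the methyl group. C5-C1 drops to a single bond. The product has a new five-membered ring of C3, N7, C2, C1 and C5, with no formal charges and a double bond between C3 and N7; C1 and C5 are now stereocentres. Counted from the separated molecules: electronic energies, gas phase, geometries from B3LYP-D3(BJ)/def2-SVP throughout. From B3LYP-D3(BJ)/def2-SVP to B3LYP-D3(BJ)/def2-TZVP this step's barrier goes from 2.1 kcal/mol to 4.3 kcal/mol: by +2.2 kcal/mol. The moves of 250 steps computed alike in its class have the median +1.9 kcal/mol; between +1.4 kcal/mol and +2.6 kcal/mol fall eight of ten moves: this step lies inside that span. On a next step computed alike the B3LYP-D3(BJ)/def2-SVP barrier and the class's median together estimate the barrier that B3LYP-D3(BJ)/def2-TZVP would give, allowance 0.7 kcal/mol: the sum lay that near in eight of ten or more of the steps counted. Before anything is added, this step's two barriers stand 2.2 kcal/mol apart; the sum comes to 4.0 kcal/mol with the median, 0.3 kcal/mol away: within the allowance. This step belongs to the 250 steps counted.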